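I begin with the bonds that form and break, and I set the step down first: `Brc1ccc(C[C:5](Cn2ccnn2)=[O:3])cc1.[RuH2:1]<-1<-2(<-[C-]#[O+])<-[NH:6](CC[P]2(c2ccccc2)c2ccccc2)CC[P]1(c1ccccc1)c1ccccc1>>Brc1ccc(C[C@@H:5](Cn2ccnn2)[O-:3])cc1.[RuH+:1]<-1<-2(<-[C-]#[O+])<-[NH:6](CC[P]2(c2ccccc2)c2ccccc2)CC[P]1(c1ccccc1)c1ccccc1`. By the drawing, C5-H1 forms, and Ru1-H1 breaks. OrbMol v2 (a neural network potential) gave both geometries and energies. The two drawn molecules form a single complex at the start. The ketone carries a bromobenzyl group on one side and a triazolylmethyl group on the other. The change drawn is a hydride transfer from ruthenium to a carbonyl carbon, which gives an ion pair. Now I read the metal. The ligands on Ru1 at the start include carbon monoxide and an amine pincer with two diphenylphosphino arms. Ru1 also holds a second hydride. N6 carries H6, and I keep that proton in view.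

The forecaster was given the structures, the type of step, the method and a remark on the start, but no number. The forecaster judged that the hydride opposite H1 weakened Ru1-H1 and made H1 strongly hydridic, while the amine and phosphine arms kept the metal a good donor despite the carbon monoxide. It reasoned that the triazolylmethyl group, helped a little by the bromobenzyl side, made C5 fairly electrophilic. It expected H6 to stay on nitrogen and hydrogen-bond to O3, easing the barrier by stabilising the growing alkoxide, though the same contact anchored the starting complex and cost some of that gain. It judged charge separation in the gas phase costly, but held that the hydrogen bond and close electrostatic contact kept the alkoxide on the cation, and it counted the open site on the metal against the step, which left the step modestly uphill. It reasoned that a mildly uphill step with a hydridic donor had a low barrier, with the saddle only a little above the ion pair. It placed the saddle near the middle or slightly late, with C5-H1 still well longer than a finished bond.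

Now the calculation. I take the moving hydrogen first. C5-H1 is 1.63 Å in the transition state. For C5-H1 at the saddle point the forecast was 1.50 Å, 0.13 Å too short. At the saddle point Ru1-H1 reads 1.77 Å. For Ru1-H1 at the transition state the forecast was 1.83 Å, 0.06 Å too long. Next I look at the proton on nitrogen. At the transition state O3···H6 reads 1.91 Å, and N6-H6 is 1.03 Å in the transition structure. I check the remaining frame. O3-C5 comes to 1.25 Å in the transition structure, and Ru1-N6 is 2.18 Å at the transition state. The angle Ru1-H1-C5 is 145° at the saddle, and the angle N6-H6-O3 measures 150° at the saddle. No bond lengths are given for the start and the end, as too few were checked. Then I follow the path to its far end. At the end H6 is still on N6 and holds O3, and the two ions lie together as a pair. At the end H1 still bridges to Ru1, a contact that is not drawn.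

Energies come last. OrbMol v2 aims to copy ωB97M-V/def2-TZVPD; a small network taught at this level on similar steps corrected the electronic energies. The electronic energies contain no zero-point energy, while a hydrogen moves in this step. Barriers count from the starting minimum, as gas-phase electronic energy. I read a barrier that comes to 6.1 kcal/mol. The start is one located arrangement of the partners, in one conformer, which need not be the lowest. For the barrier the guess stood at 10.0 kcal/mol, 3.9 kcal/mol too high. Counted from the start, the final form is 2.5 kcal/mol higher. The final form keeps a return barrier of 3.6 kcal/mol. The guess of 6.0 kcal/mol for end minus start ended up 3.5 kcal/mol too high.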